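The reactant `O[CH:4]1[CH2:6][NH:9][O:1]1` is a ring of four atoms as drawn: C4, O1, N9 and C6. C4 bears a hydroxyl group and one hydrogen, and it is bonded to the ring oxygen O1 and to the methylene carbon C6. N9 carries one hydrogen and sits between O1 and C6. With labels the whole step is `O[CH:4]1[O:1][NH:9][CH2:6]1>>O[CH:4]=[O:1].[NH:9]=[CH2:6]`.

Which bonds must change? C4-C6 breaks and N9-O1 breaks. These are the two ring bonds that lie opposite each other. C4-O1 rises to a double bond and C6-N9 rises to a double bond, so the ring falls into two pieces, `O=CO` and `C=N`. The reacting atoms form a ring of four atoms at the transition state.

What would one expect from the structures alone? The forecaster reasoned that the nitrogen-oxygen bond is weak, being made of two electronegative atoms with repelling lone pairs. It reasoned that the carbon-carbon bond is much the stronger of the two. The forecaster expected the nitrogen-oxygen bond to stretch first and the carbon-carbon bond to give way afterwards in a second stage over a single saddle point. The forecaster thought that the hydroxyl group on the carbinol carbon would help the growing carbonyl group with its lone pair. It expected the weak bond to bring the barrier down, but it also expected that trading two sigma bonds for two pi bonds would remain costly. The saddle point should, to the forecaster, lie midway in overall progress.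

Two conventions are needed for what comes next. For the energies, the level is B3LYP-D3(BJ)/def2-SVP in the gas phase and the energies are given in electronic energy, unless something else is named; a barrier is counted from the minimum at the reactant end of the path. For the bonds, the bond orders are of Wiberg's kind, in the IAO basis.

Where on the path does the saddle point stand? In the calculation the transition state lies at 46% of the stretch of the path in which the bonds change. On this matter of position, the blind forecast that the transition state would be central holds: judged by how far the bond changes have come, the transition state is central.

How do the two breaking bonds look close to that place? The thing to look at is the pair of opposite ring edges, their lengths and their bond orders: 52% into the stretch of the path in which the bonds change, the electronic energy at B3LYP-D3(BJ)/def2-SVP in the gas phase stands at 39.2 kcal/mol above the minimum at the reactant end of the path; C4-C6 is 1.81 Å long (bond order 0.48), N9-O1 is 2.05 Å long (0.40).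

How high is the top of the path? The climb comes out as a 40.6 kcal/mol barrier in electronic energy above the minimum at the reactant end of the path at B3LYP-D3(BJ)/def2-SVP in the gas phase. On the same geometries the second level yields a 46.8 kcal/mol barrier in electronic energy above the minimum at the reactant end of the path at ωB97M-V/def2-TZVP//B3LYP-D3(BJ)/def2-SVP in the gas phase. The blind forecast of 32.0 kcal/mol for the barrier in electronic energy above the minimum at the reactant end of the path at B3LYP-D3(BJ)/def2-SVP in the gas phase was 8.6 kcal/mol too low.

Do the two bonds go one after the other? The calculation locates each bond's midpoint: N9-O1 is half changed at 47% of the stretch of the path in which the bonds change, and C4-C6 is half changed at 51% of that stretch. Concerning the sequence, the blind forecast that N9-O1 would change before C4-C6 along the path stays open: the calculation does not settle it.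

Is there a division of the path into parts? The forecast that the path would run in two stages does not hold: the path runs in one stage.

What remains of the ring near the product end? The same two edges are worth a look once again, now beside the energy: 93% into the stretch of the path in which the bonds change, the electronic energy at B3LYP-D3(BJ)/def2-SVP in the gas phase stands at 2.3 kcal/mol below the minimum at the reactant end of the path; C4-C6 is 2.13 Å long (bond order 0.08), N9-O1 is 2.22 Å long (0.07).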